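`O=[c:6]1[o:4][n:5][c:7]([CH2:3]CC2CCC2)[o:8]1>>O=[C:6]=[O:4].C1CC(C[CH2:3][N:5]=[C:7]=[O:8])C1`

`CC(C)CC[CH2:3][c:7]1[n:5][o:4][c:6](=O)[o:8]1>>CC(C)CC[CH2:3][N:5]=[C:7]=[O:8].O=[C:6]=[O:4]`

The two reactions drawn here belong to one class: read from left to right, each is a loss of carbon dioxide from a dioxazolone to an isocyanate (the Lossen type).

In the cyclobutyl member and the isobutyl member alike, the reacting part is the same five-membered ring of C6, O4, N5, C7 and O8, with a carbonyl oxygen on C6 outside the ring. C7 carries the side chain through its methylene carbon, C3. The bond changes are shared as well. C3-N5 forms and C3-C7 breaks, which hands the chain from the ring carbon to the neighbouring nitrogen. N5-O4 breaks and C6-O8 breaks, which opens the ring and splits it into two molecules. C7-O8 rises to a double bond, and O4-C6 rises to a double bond. One product is carbon dioxide, built from C6, O4 and the carbonyl oxygen. The other is the isocyanate, with the chain on N5 and the atoms N5, C7 and O8 in a row. The one change lies at the outer end of the chain. C3 is joined to one further methylene, and that methylene carries the group: a four-membered carbon ring, attached through one ring carbon, in the cyclobutyl member; a methylene bearing a carbon with two methyl groups in the isobutyl member. The group stands further off: C3 gains and loses a bond, its neighbour changes none, and the group begins one atom beyond that neighbour.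

At 1.0 kcal/mol or less a gap counts as too close to call; electronic energy and the level B3LYP-D3(BJ)/def2-SVP hold for every barrier here; for either member a barrier is the height above the reactant at its lowest located minimum; one set of geometries, from the gas phase, serves both media.

In the gas phase one finds a barrier of 39.8 kcal/mol for the cyclobutyl member and of 38.3 kcal/mol for the isobutyl member; the gap is 1.5 kcal/mol, and the lower barrier is the isobutyl member's.

The cyclobutyl member's barrier stands at 40.2 kcal/mol and the isobutyl member's at 38.8 kcal/mol in a conductor-like polarizable continuum model of toluene: the two lie 1.4 kcal/mol apart, and the isobutyl member has the lower barrier.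

The cyclobutyl member's barrier moves by +0.4 kcal/mol from the gas phase to the conductor-like model of toluene, the isobutyl member's by +0.5 kcal/mol; with its sign, as the isobutyl member's barrier less the cyclobutyl member's, the gap reads -1.5 kcal/mol and then -1.4 kcal/mol: a move of 0.1 kcal/mol.

Taking the counted pairs of the class together, 269 pairs of 190 reactions, the same change of medium moves a barrier by 0.4 kcal/mol in the median and a pair's gap by 0.2 kcal/mol, sizes without sign; eight of ten gaps move by 0.5 kcal/mol or less; the order that is called in the gas phase, in 63 pairs, stands in the conductor-like model of toluene in 54, is turned round in none and is too close to call in 9; this pair is one of those counted.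

Turning to a further pair of the class, the estimate of the gap in the conductor-like model of toluene is the gap in the gas phase, to within 0.5 kcal/mol in eight cases of ten; a single barrier is another matter: its median move, 0.4 kcal/mol, is at least twice the gap's, 0.2 kcal/mol; the 0.5 kcal/mol comes from the spread of the gaps' moves and holds nothing of the error of the continuum model.

This pair's own move of the gap, 0.1 kcal/mol, lies within the 0.5 kcal/mol of eight in ten; and the order stands: the lower barrier is the isobutyl member's in the gas phase and in the conductor-like model of toluene.

How often such an estimate holds was counted on some computed cases of the class; for further cases it may hold less often.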